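The bonds to be made and changed are named by the atom labels of `O[C:2](N[CH:4]=[CH2:3])=[O:1]>>O[C@:2]12N[C@H:4]1[CH2:3][O:1]2`. A carbon-carbon bond forms, a carbon-oxygen bond forms, a carbon-carbon double bond becomes a single bond and a carbon-oxygen double bond becomes a single bond: this pattern the step shares with the other members of its class, steps that start from one molecule, all from a public data set, all recomputed alike. Membership goes by the changing bonds and by which of them share an atom, not by what else the molecule bears; the largest member has 9 non-hydrogen atoms. The reactant is a carbamic acid with a vinyl group on its nitrogen. C2 is the carbonyl carbon: it bears the hydroxyl group, the nitrogen and the doubly bonded O1. The vinyl group consists of C4, which bears the nitrogen and one hydrogen, and the terminal methylene carbon C3. The nitrogen, which bears one hydrogen, links C2 to C4, and O1 and C3 stand at the two ends of an open chain of five atoms. C2-C4 forms across the nitrogen, and C3-O1 joins the two ends of that chain. C4-C3 drops to a single bond, and C2-O1 drops to a single bond. At the saddle point the reacting atoms form a ring of four atoms. The product has two new rings that share C2-C4: a three-membered ring closed through the nitrogen and a four-membered ring closed by C3-O1. C2 now bears the hydroxyl group, the nitrogen, O1 and C4, and C3 is a methylene carbon between C4 and O1. Gas phase, electronic energies, barriers from the minimum at the reactant end of the path; the geometries come from B3LYP-D3(BJ)/def2-SVP. The barrier of this step: 95.2 kcal/mol at B3LYP-D3(BJ)/def2-SVP; 90.0 kcal/mol at ωB97M-V/def2-TZVP; the move, -5.2 kcal/mol. Its class, 118 steps computed alike, has a median of -2.7 kcal/mol for that change, with eight of ten from -4.7 kcal/mol to -1.2 kcal/mol: this step lies under the lower end of that span. Take the barrier at B3LYP-D3(BJ)/def2-SVP of a next step computed alike and add the median of its class; the barrier at ωB97M-V/def2-TZVP should lie within 2.0 kcal/mol of that: it held in eight of ten or more of these steps. Two distances for this step: 5.2 kcal/mol between its barriers at B3LYP-D3(BJ)/def2-SVP and at ωB97M-V/def2-TZVP as they stand, 2.5 kcal/mol once the median is added (92.5 kcal/mol): the latter is outside the allowance. This step belongs to the 118 steps counted.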